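Start from the bonds in `COC(=O)[C:5](S(C)(=O)=O)=[N+:9]=[N-:8].FC[C:6]#[CH:2]>>COC(=O)[C@@:5]1(S(C)(=O)=O)[N:9]=[N:8][C:6](CF)=[CH:2]1`: C5-C2 and N8-C6 have to be made, and no bond has to be broken outright. The step drawn here, read from left to right, is a 1,3-dipolar cycloaddition of a diazo compound to an alkyne.

What is the diazo compound? Its reacting unit is the chain C5, N9, N8, joined by double bonds, with a positive formal charge on N9 and a negative one on N8. C5 bears no hydrogen; it carries a methyl ester group and a methylsulfonyl group.

What is the alkyne? It is a terminal one, with a triple bond between C2 and C6. C2 bears a hydrogen, and C6 bears a fluoromethyl group.

Which end meets which? The diazo carbon C5 meets the hydrogen-bearing C2, and the terminal nitrogen N8 meets C6, the carbon with the fluoromethyl group.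

What becomes of the bonds already present? C5-N9 drops to a single bond, and C2-C6 ends up as a double bond. The formal charges on N9 and N8 are gone in the product.

What does the product look like? It is a neutral ring of five atoms, running C5, N9, N8, C6, C2. C5 now has four different neighbours, the ester carbon, the sulfur, N9 and C2, and is a stereocentre, drawn with one configuration.

A barrier is counted from the separated molecules; one level serves throughout, B3LYP-D3(BJ)/def2-SVP, and the energies are electronic; the geometries are those optimised in the gas phase, and a solvent model enters by single-point energies on them. In a conductor-like polarizable continuum model of acetonitrile this step's barrier is 15.8 kcal/mol; in the SMD (solvation model based on density) continuum model of acetonitrile it is 14.2 kcal/mol, and the shift is -1.6 kcal/mol. Looking at all 520 counted steps of this class, the barrier shifts by a median of -0.8 kcal/mol, in eight of ten steps by -1.3 kcal/mol to -0.2 kcal/mol; this step is one of the counted; it lies below that span. For a further step that belongs to this class, to get the barrier in the SMD model of acetonitrile, take 0.8 kcal/mol off the one in the conductor-like model of acetonitrile, the margin being 0.6 kcal/mol (so far does the span reach from its median); the margin speaks of the shift alone and leaves open whether either model is right; the margin of this class is larger than half of its median shift (0.6 kcal/mol against 0.8 kcal/mol): in eight of ten counted steps the barrier shifts the same way, by -1.3 kcal/mol at one end and -0.2 kcal/mol at the other. With this step's own numbers the rule reads 15.8 kcal/mol less 0.8 kcal/mol, or 15.0 kcal/mol, beside 14.2 kcal/mol computed in the SMD model of acetonitrile, a distance of 0.8 kcal/mol, outside the margin; had nothing been taken off, 1.6 kcal/mol would lie between the two.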